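How high is the barrier of this step, `O=[c:3]1[o:2][n:4][c:6](-[c:1]2ccc(Oc3ccccc3)s2)[o:8]1>>O=[C:3]=[O:2].c1ccc(Oc2cc[c:1]([N:4]=[C:6]=[O:8])s2)cc1`, and what does its transition state look like?

Good question, and a forecaster's first thought on the structures is the place to start. The forecaster thought that N4-O2 was the weakest link in the reactant, a single bond between two electronegative atoms.

Before we follow that thought, let us read the drawing together. As drawn, from left to right, this step is a loss of carbon dioxide from a dioxazolone to an isocyanate (the Lossen type). The five-membered ring runs through C3, O2, N4, C6 and O8, and C3 also carries an oxygen outside the ring. C6 bears a thiophene ring through C1, and that thiophene carries a phenoxy group on the carbon at its other side next to sulfur. Put a finger on each bond that changes: C1-N4 forms, while C1-C6, N4-O2 and C3-O8 break. In the drawn products, C6-O8 and O2-C3 are double bonds. So C3 leaves with its two oxygens as carbon dioxide, and N4, C6 and O8 end up as the isocyanate on C1.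

Now back to the forecaster. The forecaster expected N4-O2 to stretch first and farthest, so that this bond should be long at the transition state. It reasoned that C3-O8 would lag behind and stretch less. The forecaster guessed a figure for each of these two lengths. The forecaster argued that the thiophene ring would be electron rich and would ease the electron deficiency growing at nitrogen. It concluded that this help should lower the barrier. The forecaster guessed a definite figure for the barrier from there. It expected two very stable products and a strongly downhill step, and it judged that the transition state would be central.

Now we can open the calculation, and its terms come before anything else: here the level is ωB97M-V/def2-TZVP//B3LYP-D3(BJ)/def2-SVP in the gas phase, energies are told in electronic energy and a barrier is measured from the minimum at the reactant end of the path, save where something else is named. The climb comes out as a 42.2 kcal/mol barrier in electronic energy above the minimum at the reactant end of the path at ωB97M-V/def2-TZVP//B3LYP-D3(BJ)/def2-SVP in the gas phase. The blind forecast of 31.0 kcal/mol for the barrier in electronic energy above the minimum at the reactant end of the path at ωB97M-V/def2-TZVP//B3LYP-D3(BJ)/def2-SVP in the gas phase proved 11.2 kcal/mol too low. For the step as a whole, the calculation has a -38.5 kcal/mol reaction energy in electronic energy between the minima at the two ends of the path at ωB97M-V/def2-TZVP//B3LYP-D3(BJ)/def2-SVP in the gas phase.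

Keep the drawing beside you for the geometry, and take the ring bonds one at a time. We begin with N4-O2 measuring 1.41 Å at the reactant end of the path, and next comes N4-O2 measuring 1.97 Å at the transition state. The forecast of 1.95 Å for N4-O2 proved 0.02 Å too short, which counts as a hit. For the other ring bond that breaks we have C3-O8 measuring 1.38 Å at the reactant end of the path, then C3-O8 measuring 1.95 Å at the transition state. The forecast of 1.55 Å for C3-O8 proved 0.40 Å too short.

Then look at the carbon that changes partners. Its old tie shows C1-C6 measuring 1.44 Å at the reactant end of the path, then C1-C6 measuring 1.49 Å at the transition state. Its new tie stands at C1-N4 measuring 2.09 Å, on the way to C1-N4 measuring 1.37 Å at the product end of the path.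

The two ring oxygens are worth a glance as well. The bond orders are of Wiberg's kind, in the IAO basis and the charges are IAO charges, at B3LYP-D3(BJ)/def2-SVP. The one that ends up in the isocyanate carries a charge of -0.30 e on O8 at the reactant end of the path, then a charge of -0.45 e on O8 at the transition state. The one that ends up in carbon dioxide carries a charge of -0.21 e on O2 at the reactant end of the path, then a charge of -0.34 e on O2 at the transition state.

Bond by bond, the picture at the saddle goes like this. The bond order of N4-O2 at the transition state, 0.34, and that of C3-O8, 0.30, are about the same, and the bond order of C1-C6 at the transition state, 0.92, is larger than that of N4-O2, 0.34. Beside these stand a bond order of 1.42 for C6-O8 at the transition state and a bond order of 1.62 for O2-C3. Along the route from reactant to products, along the path C3-O8 and N4-O2 change together, and along the path C1-N4 lags behind C3-O8. The path runs in one stage.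

Last comes the progress of each bond. N4-O2 has covered 66% of the way to its product bond order at the transition state, and C3-O8 has covered 69% of the way to its product bond order. C1-N4 has covered 19% of the way to its product bond order, and C1-C6 has covered 17% of the way to its product bond order. The four forming and breaking bonds have made 43% of their change in bond order on average, with a synchronicity of 0.62 at the transition state. The blind forecast that the transition state would be central holds: the transition state is central.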